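Made and broken in `COC/[C:2](C)=[S+:3]/[O-:6].COC(=O)[CH:9]=[CH2:4]>>COC[C@:2]1(C)[S:3][O:6][CH2:4][C@H:9]1C(=O)OC`: C2-C9 and O6-C4 are the two bonds to make, no bond is drawn as breaking, and C2-S3 and C9-C4 each drop to a single bond. The step drawn here, read from left to right, is a 1,3-dipolar cycloaddition of a sulfine (a thiocarbonyl oxide) to an alkene. This sulfine has two forms, and this step starts from the one with the larger group on carbon across from the oxygen; its barrier and reaction energy count from that form alone. Start with the sulfine. C2 carries a methyl group and a methoxymethyl group and is double-bonded to S3. S3 holds the formal positive charge and also bears O6, which holds the formal negative charge. The alkene is methyl acrylate. C9 bears one hydrogen and the methoxycarbonyl group, and C4 is the methylene end. C2-C9 joins the sulfine carbon to the ester-bearing carbon, and O6-C4 joins the sulfine oxygen to the methylene end. The saddle point has the exo shape, with the ester carbonyl group s-trans to the reacting C9-C4 double bond, and there the reacting atoms form a ring of five atoms. The product is neutral, and what is new in it is a saturated ring of five atoms holding sulfur and oxygen side by side. C2 is a stereocentre bearing its methyl and methoxymethyl groups, S3 and C9. C9 is a stereocentre bearing its hydrogen and the ester group. Both barriers count from the separated molecules, at B3LYP-D3(BJ)/def2-SVP, with geometries and harmonic frequencies of that level, as ideal gases at 298.15 K and 1 atm each; in this class two molecules meet at the saddle point. To the electronic barrier are added the changes in zero-point energy and thermal enthalpy and the entropy term, which is minus the temperature times the change in entropy. The electronic barrier of this step, 8.5 kcal/mol, becomes 23.8 kcal/mol in free energy: the correction amounts to +15.3 kcal/mol. Taken alone the entropy term amounts to +14.6 kcal/mol; joining two freely moving molecules into one unit at the saddle point trades translation and rotation for vibration. 491 of this class's steps give a median correction of +14.9 kcal/mol; their middle four fifths span +14.0 kcal/mol to +15.8 kcal/mol; the step told here lies inside that range. On a further step of the class add 14.9 kcal/mol to the electronic barrier and keep a margin of 0.9 kcal/mol: that held in at least four of five counted steps. On this step the rule predicts 23.4 kcal/mol, the calculation finds 23.8 kcal/mol, 0.4 kcal/mol away, inside the margin. The def2-SVP basis is too small for the bonds of oxidised sulfur. This step's electronic barrier is better taken from ωB97M-V/def2-TZVP, which on the same geometries gives 20.4 kcal/mol.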